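Notes on one step, for later. Start at the reactant end, with the two molecules as drawn: the nitrone `C/[N+:5]([O-:1])=[CH:6]/c1cccs1` and the alkene `C/[CH:8]=[CH:4]/OC(F)(F)F`. On the other side of the arrow stands `C[N:5]1[O:1][C@@H:8](C)[C@H:4](OC(F)(F)F)[C@H:6]1c1cccs1`. As drawn, from left to right, this step is a 1,3-dipolar cycloaddition of a nitrone to an alkene.

Read the nitrone atom by atom. O1 sits on N5 and carries the formal negative charge. N5 carries the formal positive charge and a methyl group, and a double bond joins it to C6. C6 has one hydrogen and the thiophene ring, attached at the ring carbon next to sulfur. Now the alkene. C8 and C4 share the double bond, each with one hydrogen. C8 bears a methyl group; C4 bears the trifluoromethoxy group through its oxygen.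

The product holds a five-membered ring. Going round it by labels: N5, O1, C8, C4, C6, and back to N5. N5 keeps its methyl group, C6 its thiophene ring, C8 its methyl group, C4 its trifluoromethoxy group. O1 stays on N5, and the drawing of the product has no formal charges.

Setting both sides next to each other gives the bond changes. Two bonds form: C6-C4 and O1-C8. C6-N5 drops to a single bond. C4-C8 drops to a single bond. So the carbon with the thiophene ring ends up on the alkene carbon with the oxygen substituent, and the nitrone oxygen ends up on the alkene carbon with the methyl group. This step runs through an exo transition state. Endo and exo go by the alkene's methyl group here, and not by its ether group.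

Now the calculation. What follows is electronic energy at B3LYP-D3(BJ)/def2-SVP in the gas phase wherever nothing else is named, with each barrier counted from the complex of the two partners. The bond orders are of Wiberg's kind, in the IAO basis. The path has a single stage.

The two contacts to watch are C6-C4 and O1-C8, and in the calculation 3% into the stretch of the path in which the bonds change, the electronic energy at B3LYP-D3(BJ)/def2-SVP in the gas phase stands at 12.2 kcal/mol above the complex of the two partners; C6-C4 is 2.63 Å long (bond order 0.05), O1-C8 is 2.49 Å long (0.06).

Where does the transition state lie? The transition state comes at 50% of the stretch of the path in which the bonds change.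

How high is the barrier? The climb comes out as a 24.3 kcal/mol barrier in electronic energy above the complex of the two partners at B3LYP-D3(BJ)/def2-SVP in the gas phase. Beside it stands a 24.8 kcal/mol barrier in electronic energy above the complex of the two partners at ωB97M-V/def2-TZVP//B3LYP-D3(BJ)/def2-SVP in the gas phase.

How far have the two forming bonds come there? The two forming bonds have made 42% of their change in bond order at the transition state, on average: by that measure (under 40% early, over 60% late) it is central; where it lies on the way, in per cent of the stretch, is another measure.

Look again at C6-C4 and O1-C8: 50% into the stretch of the path in which the bonds change, the electronic energy at B3LYP-D3(BJ)/def2-SVP in the gas phase stands at 24.3 kcal/mol above the complex of the two partners; C6-C4 is 2.12 Å long (bond order 0.41), O1-C8 is 2.05 Å long (0.39). The point at 50% of that stretch is not the path's end: its energy stands 34.9 kcal/mol above the minimum at the product end of the path. The calculation gives a reaction energy in electronic energy between the minima at the two ends of the path at B3LYP-D3(BJ)/def2-SVP in the gas phase that comes to -10.6 kcal/mol. For steps much like this one the more reliable ωB97M-V/def2-TZVP puts the reaction energy about 10 kcal/mol lower than B3LYP-D3(BJ)/def2-SVP does, which would make it about -21 kcal/mol for this step.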